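`CC[N+:8](=[CH2:6])[O-:5].C[N:3]=[CH2:2]`

An ethyl group sits on N8 of the nitrone `CC[N+:8](=[CH2:6])[O-:5]`, and a methyl group sits on N3 of the imine `C[N:3]=[CH2:2]`; the carbon ends C6 and C2 each carry two hydrogens and no further group. The reaction as drawn is `CC[N+:8](=[CH2:6])[O-:5].C[N:3]=[CH2:2]>>CC[N:8]1[CH2:6][N:3](C)[CH2:2][O:5]1`. The step drawn here, read from left to right, is a 1,3-dipolar cycloaddition of a nitrone to an imine. In the nitrone, N8 bears a formal positive charge and is double-bonded to C6, while O5 bears a formal negative charge. In the imine, N3 is double-bonded to C2. Two bonds form: C6-N3 joins the methylene end of the nitrone to the imine nitrogen, and O5-C2 joins the nitrone oxygen to the imine carbon. In the same step, C6-N8 drops to a single bond and N3-C2 drops to a single bond. The product is a five-membered ring of O5, N8, C6, N3 and C2, with no formal charge on any atom. One level serves throughout, B3LYP-D3(BJ)/def2-SVP, and the energies are electronic; a barrier is counted from the separated molecules; the geometries are those optimised in the gas phase, and a solvent model enters by single-point energies on them. The transition state computed for this step is the exo one; the endo one lies lower in energy. For this step a barrier of 13.3 kcal/mol in a conductor-like polarizable continuum model of acetonitrile stands beside one of 11.8 kcal/mol in the SMD (solvation model based on density) continuum model of acetonitrile: the change of model shifts the barrier by -1.5 kcal/mol. Taking the 65 counted steps of the class together, the median shift of the barrier is -1.1 kcal/mol; eight of ten lie between -1.7 kcal/mol and -0.6 kcal/mol; this step belongs to those counted and lies within that span. Turning to a further step of this class, to get the barrier in the SMD model of acetonitrile, take 1.1 kcal/mol off the one in the conductor-like model of acetonitrile; the margin on that is 0.6 kcal/mol, the farthest that the span runs from its median; such a margin leaves each model's own error aside; more than half of the median shift is margin here (0.6 kcal/mol of 1.1 kcal/mol): the direction carries to a further step, the size much less so. On the present step 13.3 kcal/mol less 1.1 kcal/mol comes out at 12.2 kcal/mol, beside 11.8 kcal/mol computed in the SMD model of acetonitrile, a distance of 0.4 kcal/mol, inside the margin; with nothing taken off the gap would be 1.5 kcal/mol.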